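In `c1coc([C:3]#[N+:8][CH-:7][C:4](C2CC2)=[O:5])c1>>c1coc(-[c:3]2[o:5][c:4](C3CC3)[cH:7][n:8]2)c1`, the one bond that has to be made is C3-O5, and none has to be broken. As drawn, from left to right, this step is a ring closure of a C-acyl nitrile ylide to an oxazole.

What does the drawing place around those two atoms? C3 carries the furan ring and is triple-bonded to N8, which bears the positive formal charge. N8 is joined to C7, which has the negative formal charge and one hydrogen. C7 is bonded to C4, and C4 holds the cyclopropyl group and the carbonyl oxygen O5. The new bond C3-O5 links the two ends of this chain. The new ring of the product has five atoms, one oxygen and one nitrogen among them.

The drawing also asks for changes among the bonds already there: C4-O5 drops to a single bond, C7-C4 rises to a double bond, and C3-N8 goes from triple to double.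

How close have the two ends come at the saddle point, and how much bonding lies between them? For all that is said here on bonds and atoms, bond orders are Wiberg bond orders in the IAO basis and charges are IAO charges, at B3LYP-D3(BJ)/def2-SVP. The optimised structure has C3-O5 measuring 2.34 Å at the transition state and a C3-O5 bond order of 0.21. The closed ring then has C3-O5 measuring 1.37 Å at the product end of the path. C3-O5 has made 15% of its change in bond order at the transition state.

Where do the bonds already in place stand at that same point? The structure shows a C4-O5 bond order of 1.61, a C7-C4 bond order of 1.18 and a C3-N8 bond order of 1.95.

What charges do the two joining atoms carry into this closure? In the calculation, the open chain has C3 with a charge of 0.01 e at the reactant end of the path and O5 with a charge of -0.47 e. The saddle point has C3 with a charge of 0.09 e at the transition state and O5 with a charge of -0.46 e.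

Where on the path does this structure lie? The transition state is early.

How high is the climb, and where does the step end? Unless the sentence names something else, read every energy as enthalpy at ωB97M-V/def2-TZVP on geometries from B3LYP-D3(BJ)/def2-SVP in the gas phase and every barrier as measured from the reactant at its lowest located minimum. The climb to the transition state comes out as a 0.7 kcal/mol barrier at ωB97M-V/def2-TZVP//B3LYP-D3(BJ)/def2-SVP in the gas phase, in enthalpy, above the reactant at its lowest located minimum. Beyond it, the step ends with a -42.3 kcal/mol reaction energy at ωB97M-V/def2-TZVP//B3LYP-D3(BJ)/def2-SVP in the gas phase, in enthalpy, between the reactant and the product, each at its lowest located minimum.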